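In `C/[N+:5]([CH2-:1])=[CH:8]/C#N.C[C:7](C#N)=[CH2:3]>>C[N:5]1[CH2:1][C@:7](C)(C#N)[CH2:3][C@@H:8]1C#N`, C8-C3 and C1-C7 are the two bonds you have to make. As drawn, from left to right, this step is a 1,3-dipolar cycloaddition of an azomethine ylide to an alkene. And what has to give way? Look at the alkene: C3-C7 is a double bond on the left, and on the right it drops to a single bond. Look at N5 as well: it holds a double bond to C8 on the left and a single bond to C8 on the right. What are the two molecules you start from? The ylide has a positive charge on N5 and a negative charge on C1, a methylene end; N5 also carries a methyl group, and C8 carries one hydrogen and a cyano group. The alkene has C3 as its methylene end, and C7 carries a methyl group and a cyano group. And what do you get on the right? You get one neutral molecule with a five-membered ring, running N5, C1, C7, C3, C8 and back to N5. Two ring atoms, C7 and C8, are drawn with a defined configuration, and each of them bears a cyano group. The comparison is of electronic energies in the gas phase; each reaction energy is taken between the separate, relaxed molecules of the two sides; the geometries come from B3LYP-D3(BJ)/def2-SVP and stay the same at both levels. The reaction energy of this step is -56.9 kcal/mol at M06-2X/def2-TZVP, -61.4 kcal/mol at ωB97M-V/def2-TZVP, a shift of -4.5 kcal/mol. Over 449 counted steps of this class, the median shift is -4.5 kcal/mol, with eight of ten between -5.3 kcal/mol and -3.6 kcal/mol; among those counted, this step lies inside that span. Given a further step of the class, the estimate of the reaction energy at ωB97M-V/def2-TZVP is the value at M06-2X/def2-TZVP less 4.5 kcal/mol, allowing 0.9 kcal/mol, that span's farthest reach from its median; what the margin covers is the shift's spread among the counted steps, not the error of either level. Worked on this step, -56.9 kcal/mol less 4.5 kcal/mol makes -61.4 kcal/mol: the value at ωB97M-V/def2-TZVP, to the tenth.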